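`C[C:10](=[O:8])[CH:4]=[C:2]=[O:3].C1CC1[CH:5]=[O:7]>>C[C:10]1=[CH:4][C:2](=[O:3])[O:7][C@H:5](C2CC2)[O:8]1`

`Cl[C:10]([CH:4]=[C:2]=[O:3])=[O:8].C1CC1[CH:5]=[O:7]>>Cl[C:10]1=[CH:4][C:2](=[O:3])[O:7][C@@H:5](C2CC2)[O:8]1`

The pair shown is made of two reactions of a single class: each time, from left to right as drawn, a [4+2] cycloaddition of an alpha-oxoketene with a carbonyl compound to a 1,3-dioxin-4-one.

The single change between the two reactions is the group on C10: a methyl group in the methyl member, a chloro group in the chloro member. On the left-hand side of each reaction stand two separate molecules. One is the alpha-oxoketene, in which C10 carries the carbonyl oxygen O8 and is joined through C4 to the ketene carbon C2. The other, the same aldehyde in both members, has the carbonyl carbon C5, the carbonyl oxygen O7 and a cyclopropyl ring on C5. On the right-hand side stands one molecule, whose six-membered ring runs through C10, C4, C2, O7, C5 and O8. In both members two bonds form that the left-hand side lacks: O8-C5 and C2-O7. C5-O7, O8-C10 and C4-C2 each drop to a single bond, and C10-C4 rises to a double bond; no bond breaks. The changed group sits directly on C10 on both sides, and C10 is an atom whose bonds change. On the left-hand side C10 is the carbonyl carbon bonded to C4; on the right-hand side it is a ring carbon between O8 and C4, next to O8, an end of the new bond O8-C5.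

Only the level changes; the reaction energies stay electronic and in the gas phase; a reaction energy is, for both members, the difference between the separate, relaxed molecules of the two sides, left-hand side subtracted from right-hand side; reactants and products keep the structures optimised at B3LYP-D3(BJ)/def2-SVP, at whichever level their energy is computed; two reaction energies within 1.0 kcal/mol of each other are too close to call; otherwise the more negative one is named as the lower.

For the reaction energy at M06-2X/def2-TZVP the calculation returns -31.5 kcal/mol for the methyl member and -21.6 kcal/mol for the chloro member; the two differ by 9.9 kcal/mol, with the methyl member the lower.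

At ωB97M-V/def2-TZVP the reaction energy of the methyl member is -30.0 kcal/mol and that of the chloro member -20.0 kcal/mol; the two differ by 10.0 kcal/mol, with the methyl member the lower.

Subtracting the methyl member's reaction energy from the chloro member's gives the energy of a formal exchange: the chloro member's reaction forwards, the methyl member's backwards.

The step from M06-2X/def2-TZVP to ωB97M-V/def2-TZVP changes the reaction energy of the methyl member by +1.5 kcal/mol and that of the chloro member by +1.6 kcal/mol; the difference was +9.9 kcal/mol and becomes +10.0 kcal/mol: a change of 0.1 kcal/mol.

For 828 counted pairs from 470 reactions of the class, a pair's difference changes by a median of 0.3 kcal/mol, against 1.9 kcal/mol for a reaction energy alone, both as sizes; in eight pairs out of ten the change is 0.5 kcal/mol or less; a lower member can be named at M06-2X/def2-TZVP in 571 pairs: at ωB97M-V/def2-TZVP the same member is lower in 531, the other in none, and the call is too close in 40; the pairs counted for the class include this pair.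

In the case of one more pair from this class, take the difference as it stands at M06-2X/def2-TZVP and use that value at ωB97M-V/def2-TZVP: eight pairs out of ten stay within 0.5 kcal/mol; the ranking is kept in 531 of 571 ranked pairs; single reaction energies are shifted at least twice as much, 1.9 kcal/mol against 0.3 kcal/mol in the median; the accuracy of either level is not what these counts test.

This pair: a change of 0.1 kcal/mol in the difference, within the 0.5 kcal/mol that covers eight pairs in ten; and the methyl member keeps the lower reaction energy from M06-2X/def2-TZVP to ωB97M-V/def2-TZVP.

How often such an estimate holds was counted on some computed cases of the class; for further cases it may hold less often.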